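What does it take to run `C[CH:3]1[CH2:4][NH:8][CH:2](N)[CH:5]1C>>N[CH-:2][NH+:8]=[CH2:4].C/[CH:3]=[CH:5]/C`?

Begin with what the forecaster could see, and what not. It had the two sides of the reaction, the list of bonds that change, the level and the medium. It had no number from the calculation: no energy, no length, no bond order. So the drawing comes first.

On the left stands a saturated five-membered ring with one nitrogen in it. Walk round it. N8 carries a hydrogen and is bonded to C2 and C4. C2 carries an amino group and is bonded on to C5. C5 carries a methyl group and is bonded to C3. C3 carries a methyl group as well and is bonded to C4, a methylene, which closes the ring at N8. On the right the ring is gone and two pieces remain. One is a chain of three former ring atoms, C2, N8 and C4, with the amino group still on C2, a formal minus on C2 and a formal plus on N8. The other is the trans alkene made of C3 and C5 with their methyl groups. Two bonds of the ring must break for that, C2-C5 and C3-C4. The two ring bonds to nitrogen stay in place. C4-N8 rises to a double bond, and so does C5-C3.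

The forecaster reasoned that the step would be the reverse of a ring-forming addition. It expected the ring-forming direction to be easy and strongly downhill, so the splitting would have to climb that gap and an intrinsic barrier on top. The forecaster thought that the open three-atom piece would have no conjugating acceptor to steady it and that the alkene would bring no help either. It expected the amino group on C2 to spread only some of the charge. It reasoned that two nitrogens would support C2 as C2-C5 stretched and that the methyl group on C5 would help as well. The forecaster expected C3-C4 to stretch less, with a bare methylene at C4 and a single methyl group on C3. The forecaster concluded that a strongly uphill step with two much stretched bonds would have a late transition state. It guessed one figure for the barrier and one for each stretched bond.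

Let us turn to the calculation. What follows is electronic energy at ωB97M-V/def2-TZVP on geometries from B3LYP-D3(BJ)/def2-SVP in the gas phase wherever nothing else is named, with each barrier counted from the minimum at the reactant end of the path. Start from the overall energy: the calculation gives a reaction energy of 68.4 kcal/mol in electronic energy between the minima at the two ends of the path at ωB97M-V/def2-TZVP//B3LYP-D3(BJ)/def2-SVP in the gas phase. The climb itself comes out as a barrier of 78.1 kcal/mol in electronic energy above the minimum at the reactant end of the path at ωB97M-V/def2-TZVP//B3LYP-D3(BJ)/def2-SVP in the gas phase. The blind forecast of 46.0 kcal/mol for the barrier in electronic energy above the minimum at the reactant end of the path at ωB97M-V/def2-TZVP//B3LYP-D3(BJ)/def2-SVP in the gas phase came out 32.1 kcal/mol too low.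

Next the geometry. The path has a single stage, and the optimised structure has a single imaginary frequency of 346i cm-1. Take the bond between the amino-bearing carbon and its ring neighbour: the path sets C2-C5 at 1.55 Å at the reactant end of the path beside C2-C5 at 2.54 Å at the transition state. The forecast of 2.32 Å for C2-C5 came out 0.22 Å too short. The bond to the methylene comes next, with C3-C4 at 1.53 Å at the reactant end of the path beside C3-C4 at 2.40 Å at the transition state. The forecast of 2.10 Å for C3-C4 came out 0.30 Å too short. C3-C4 at the transition state, 2.40 Å, is shorter than C2-C5, 2.54 Å.

One convention is needed for the bonding: charges are IAO charges and bond orders are Wiberg bond orders in the IAO basis, at B3LYP-D3(BJ)/def2-SVP. The bond order of C2-C5 at the transition state, 0.25, and that of C3-C4, 0.28, are about the same. The three remaining bonds on the list carry a bond order of 1.27 for C2-N8 at the transition state, a bond order of 1.62 for C5-C3 and a bond order of 1.31 for C4-N8. Now the two ends of the three-atom piece. Take C2, the atom with the amino group, where the calculation places a charge of 0.10 e on C2 at the reactant end of the path beside a charge of -0.04 e on C2 at the transition state. For C4, the methylene, the pair is a charge of -0.13 e on C4 at the reactant end of the path and a charge of -0.30 e on C4 at the transition state.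

The motion across the barrier is shared between the two breaking bonds. C2-C5 makes up 42% of the stretching of the two breaking bonds in the imaginary mode, and C3-C4 makes up 58% of the stretching of the two breaking bonds in the imaginary mode. How far has each of them come? C2-C5 stands at 74% of its change in bond order at the transition state, and C3-C4 stands at 72% of its change in bond order. At the transition state, C2-C5 and C3-C4 are about equally far along. On average the two breaking bonds stand at 73% of their change in bond order at the transition state. That leaves the look of the whole structure. The blind forecast that the transition state would be late holds: this is a late transition state.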